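The forecaster could see the drawn structures, the bonds that change and the setting of the calculation, and it could see none of the calculation's numbers. The reaction as drawn is `[C:5]([O:2][C:4](N1CCCN(Cc2ccc(cc2)CC)C1=S)=[O:3])([CH3:9])(C)C>>[OH:3][C:4](N1CCCN(Cc2ccc(cc2)CC)C1=S)=[O:2].[CH2:9]=[C:5](C)C`. The drawing shows a loss of isobutene from a tert-butyl carbamate.

In the reactant, O2 links the carbonyl carbon C4 to the tertiary carbon C5, O3 is the carbonyl oxygen, and H9 sits on the methyl carbon C9. The products are `C(c1ccc(CC)cc1)N1C(N([C:4](=[O:2])[OH:3])CCC1)=S` and `[CH2:9]=[C:5](C)C`. O3-H9 forms, and O2-C5 and C9-H9 break. C4-O3 falls to a single bond, while C4-O2 and C5-C9 each rise to a double bond.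

The forecaster reasoned that the tertiary carbon C5 should carry positive charge very well. It expected O2-C5 to stretch well beyond a normal single bond. The forecaster pictured a tert-butyl cation-like fragment held against a carboxylate-like unit. It expected H9 to sit between C9 and O3 with the new O3-H9 bond long.

For the barrier, the forecaster reasoned that the nitrogen on C4 would share its lone pair with the thiocarbonyl group. That should make the departing fragment a better leaving group and should lower the barrier slightly. The forecaster thought O3 would be a little less basic as well, and it judged the net effect to be a modest reduction. It reasoned that ordinary carbamates should lie somewhat below simple tert-butyl esters, and that this compound should lie a little lower again. It reasoned that the gas phase would give the separated charges no help.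

Now to the calculation. Behind the coordinates and energies stands a neural network potential named OrbMol v2. The potential approximates ωB97M-V in def2-TZVPD. Electronic energies were corrected by a small network trained on like steps at the potential's target DFT level. Barriers count from the minimum at the start of the path, as gas-phase electronic energy.

The step comes out with a barrier of 42.3 kcal/mol. The blind guess of 37.0 kcal/mol for the barrier lay 5.3 kcal/mol too low. Across the arrow, this step carries an energy of reaction of 14.4 kcal/mol, from the first minimum to the last, where the products stay together as one complex. The barrier comes from a single starting conformer.

Next, the atoms around H9. On its carbon side, the reactant has C9-H9 measuring 1.09 Å at the path's reactant end, and the saddle point has a C9-H9 length of 1.26 Å at the transition state. GFN2-xTB yielded the bond orders, of Wiberg's kind. The same picture of the saddle point gives C9-H9 with a bond order of 0.53 in the transition state and C5-C9 with a bond order of 1.38. The carbonyl carbon shows C4-O3 with a bond order of 1.35 and C4-O2 with a bond order of 1.51.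

The breaking bond to the tertiary carbon comes in with O2-C5 with a bond order of 0.18. The reactant has an O2-C5 distance of 1.47 Å at the path's start, and the optimised saddle point shows O2-C5 of length 2.20 Å at the transition state. The guess of 2.35 Å for O2-C5 was 0.15 Å too long.

The forming bond to the carbonyl oxygen comes in with O3-H9 with a bond order of 0.29. The product has O3-H9 of length 0.98 Å at the end of the path, and the saddle point has O3-H9 at 1.38 Å at the saddle. The forecast of 1.30 Å for O3-H9 turned out 0.08 Å too short. The electronic energies contain no zero-point energy, and a hydrogen moves in this step.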